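In `O=[N+]([O-])c1c[cH:3][cH:2][cH:1][c:5]1[O:6][CH2:11][CH:4]=[CH2:8]>>O=[N+]([O-])C1=C[CH:3]=[CH:2][C@H:1]([CH2:8][CH:4]=[CH2:11])[C:5]1=[O:6]` C1-C8 forms, between a ring carbon and the far end of the allyl chain. O6-C11, between the ether oxygen and the near end of that chain, breaks. The step drawn here, read from left to right, is a Claisen-type [3,3]-sigmatropic rearrangement of an allyl vinyl or allyl aryl ether, sulfide or amine. Left side: `[CH2:8]=[CH:4][CH2:11][O:6][c:5]1[cH:1][cH:2][cH:3]cc1[N+](=O)[O-]` is a benzene ring with two neighbouring substituents, a nitro group and the ether oxygen O6, which sits on C5. From O6 the chain runs through the methylene C11 to C4, and C4 is double-bonded to the terminal methylene C8. Right side: `[CH2:11]=[CH:4][CH2:8][C@H:1]1[CH:2]=[CH:3]C=C([N+](=O)[O-])[C:5]1=[O:6]` is a cyclohexadienone carrying an allyl group and a nitro group. C5 is now its carbonyl carbon, and C5-O6 rises to a double bond. In the chain, C11-C4 rises to a double bond and C4-C8 drops to a single bond, which leaves C11 as the terminal methylene and C8 as the link to the ring. C1 is the ring neighbour of C5 on the side away from the nitro-bearing carbon. It has a hydrogen on both sides of the arrow and is drawn as a stereocentre in the product. C1-C5 and C1-C2 each drop to a single bond, and C2-C3 rises to a double bond. By reaction energy is meant the difference between the reactant and the product, each at its lowest located minimum; the geometries come from B3LYP-D3(BJ)/def2-SVP and stay the same at both levels; all energies are electronic energies in the gas phase. This step's reaction energy is 14.2 kcal/mol at M06-2X/def2-TZVP and 11.0 kcal/mol at ωB97M-V/def2-TZVP: the reaction energy shifts by -3.2 kcal/mol. Within the class, over 2,197 counted steps, the same change of level shifts the reaction energy by -2.6 kcal/mol in the median, by -3.4 kcal/mol to -1.4 kcal/mol in eight of ten; this step, one of those counted, lies inside that span. For a further step in this class, its reaction energy at M06-2X/def2-TZVP less 2.6 kcal/mol stands for the one at ωB97M-V/def2-TZVP; the margin is 1.2 kcal/mol, that span's farthest reach from its median; the margin tells how well the one level can stand in for the other in this class, not how accurate either is. On this step: 14.2 kcal/mol less 2.6 kcal/mol gives 11.6 kcal/mol, against 11.0 kcal/mol at ωB97M-V/def2-TZVP, a gap of 0.6 kcal/mol, inside the margin.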